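In `COCc1cc[c:7]([O:9]/[C:5](C(F)(F)F)=[N:2]/C)cc1>>COCc1cc[c:7]([N:2](C)[C:5](C(F)(F)F)=[O:9])cc1`, the carbon C5 carries a trifluoromethyl group, the nitrogen N2 carries a methyl group, and the ring carbon C7 stands para to a methoxymethyl group on a benzene ring.

The step drawn here, read from left to right, is a Chapman rearrangement.

The molecule on the left, `C/[N:2]=[C:5](/[O:9][c:7]1ccc(COC)cc1)C(F)(F)F`, is an aryl imidate: O9 links the ring at C7 to C5, and C5 is drawn with a double bond to N2. The molecule on the right, `COCc1cc[c:7]([N:2](C)[C:5](=[O:9])C(F)(F)F)cc1`, is a tertiary amide and an isomer of the reactant: N2 is bonded to the ring at C7 and to C5, and O9 is a carbonyl oxygen on C5. Neither side carries a formal charge. The new bond on the product side is C7-N2, between the ring carbon and the nitrogen. The bond that is gone is C7-O9, between that ring carbon and the oxygen. Between the remaining partners, C5-N2 drops to a single bond and O9-C5 rises to a double bond. N2 has two bonded neighbours on the left and three on the right, whereas O9 has two on the left and one on the right.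

In this class one molecule becomes another; both reaction energies are taken between the reactant and the product, each at its lowest located minimum, the reactant side's energy being taken off the product side's; energies, geometries and harmonic frequencies alike come from B3LYP-D3(BJ)/def2-SVP, gas phase. This step's reaction energy is -21.8 kcal/mol in electronic energy and -21.3 kcal/mol with zero-point energy: a correction of +0.5 kcal/mol. The correction is a change in zero-point energy, the energy that every vibration keeps even at absolute zero: no molecule is gained or lost here, so the correction reflects stiffer or softer vibrations, not more or fewer of them. Across all classes, over 14,077 computed steps in which one molecule becomes another (none larger than 26 non-hydrogen atoms), around a median of 0.0 kcal/mol, four in five of the corrections lie from -0.9 kcal/mol to +1.8 kcal/mol; for any such step of a class not counted here the electronic reaction energy stands as the estimate; margin 1.8 kcal/mol. In this class by itself 151 steps are counted: a median correction of +0.6 kcal/mol, with four in five from +0.3 kcal/mol to +0.8 kcal/mol; this step's own correction lies inside that range. The class's rule gives a further step's reaction energy with zero-point energy as its electronic reaction energy plus 0.6 kcal/mol, give or take 0.3 kcal/mol, that range's farthest reach from its median; such a margin covers the correction alone and says nothing of how accurate either reaction energy is. This step by the coarser rule: -21.8 kcal/mol unchanged, against -21.3 kcal/mol from the calculation, a gap of 0.5 kcal/mol, inside that rule's margin of 1.8 kcal/mol. By the class's rule the estimate is -21.8 kcal/mol plus 0.6 kcal/mol, or -21.2 kcal/mol: a gap of 0.1 kcal/mol to the computed -21.3 kcal/mol, inside that rule's margin of 0.3 kcal/mol; the nearer estimate is the class's.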